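At the reactant end of the path every bond still stands as drawn, and the one molecule present is butanoyl azide, `CC[CH2:3][C:6](=O)[N:4]=[N+:9]=[N-:7]`. An open chain of three carbons, ending in the methylene carbon C3, is joined to the carbonyl carbon C6. C6 also carries the carbonyl oxygen and the azide chain of N4, N9 and N7.

What does the step make of this molecule? The labelled reaction as drawn is `CC[CH2:3][C:6](=O)[N:4]=[N+:9]=[N-:7]>>CC[CH2:3][N:4]=[C:6]=O.[N:9]#[N:7]`. The right side holds two molecules: propyl isocyanate, `CCCN=C=O`, and dinitrogen, `N#N`.

As drawn, from left to right, this step is a Curtius rearrangement.

Which bonds form and which break? One new bond appears: C3-N4 forms. Two bonds go: C3-C6 breaks, and N4-N9 breaks. Two further bonds change as drawn and stay in place. C6-N4 rises to a double bond. N9-N7 is drawn double in the azide and triple in dinitrogen.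

Where does each atom end up? The chain moves as a unit from C6 to N4, with C3 as its point of attachment. N4 trades its neighbour N9 for C3 and keeps C6. C6 trades its neighbour C3 for a second bond to N4 and keeps its oxygen, so it stands between nitrogen and oxygen in the product. N9 and N7 leave as a separate molecule.

What do the drawn charges do? In the azide N9 carries a formal plus and N7 a formal minus. Neither product carries a formal charge on any atom.

What does this step bear at its reacting atoms? C3 carries two hydrogens and an ethyl group, and the ethyl group is a plain unbranched end of the chain. The carbon that moves therefore holds one carbon substituent, with no heteroatom on it and no ring anywhere in the chain. C6 carries no hydrogen: its three neighbours are C3, the oxygen and N4. N4 carries no hydrogen and no substituent of its own, just its two neighbours C6 and N9. N9 and N7 carry nothing beyond each other and N4.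

At B3LYP-D3(BJ)/def2-SVP in the gas phase: electronic energies, counted from the minimum at the reactant end of the path; a bond's progress is the share made of its change in Wiberg bond order between the path's two ends. The step has a barrier of 36.1 kcal/mol and a reaction energy of -45.8 kcal/mol. At the saddle point C3-N4 measures 2.18 Å (bond order 0.17), C3-C6 measures 1.59 Å (bond order 0.78) and N4-N9 measures 1.81 Å (bond order 0.46).

On the mean the three forming and breaking bonds have come 35% of their way at the saddle point; the 165 steps of its class computed alike show a median of 35%, eight of ten between 33% and 36%: this step lies at that median. Of these steps the half with a reaction energy of -47.7 kcal/mol or under has its saddle points at a median of 35%, the other half at 35%: within a point of each other: in this class the two halves do not part; this step is of the less downhill half. Beside two other classes computed alike, from the most downhill on, each with its median reaction energy and the median of how far the bonds have come at its saddle points: this step's own class, 165 steps: -47.7 kcal/mol, 35%; 2,117 steps of the kind a Claisen-type [3,3]-sigmatropic rearrangement of an allyl vinyl or allyl aryl ether, sulfide or amine: -16.3 kcal/mol, 44%; 210 steps of the kind an electrocyclic ring opening of a cyclobutene: -9.5 kcal/mol, 45%. Eight of ten or more of the steps of this step's class keep within 2 points of its median; allow for as much on a next step of the class. On the same geometries the more reliable ωB97M-V/def2-TZVP gives this step a barrier of 27.6 kcal/mol. For steps of this kind ωB97M-V/def2-TZVP puts the reaction energy about 8 kcal/mol lower than B3LYP-D3(BJ)/def2-SVP does, which would make it about -54 kcal/mol for this step. At ωB97M-V/def2-TZVP the median reaction energy for this step's class would be about -56 kcal/mol in place of -47.7 kcal/mol.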